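Start with the alkene `[CH2:10]=[C:7](C)CC#N`: C7 carries a methyl group and a cyanomethyl group, and C10 is a bare methylene end. The oxidant is a peracid, which comes here in a methyl form, `CC(=O)OO`, and a 4-chlorophenyl form, `O=C(OO)c1ccc(Cl)cc1`. The whole reaction, with labels on the reacting atoms, is `C[C:7](CC#N)=[CH2:10].C[C:3](=[O:6])[O:9][OH:8]>>C[C@@:7]1(CC#N)[CH2:10][O:8]1.C[C:3]([OH:6])=[O:9]`. C10-O8 and C7-O8 form, O8-O9 and O8-H8 break, and H8-O6 forms, and O8 ends up bridging C7 and C10 in `C[C@@]1(CC#N)CO1`. The one thing changed between the two reactions is the group on C3. C3 is not part of those five bonds, but it sits right next to O6 and O9, and both of those atoms are.

The forecaster reasoned that electron withdrawal at the acyl position would make the peracid a better oxygen donor. It expected the 4-chlorophenyl ring to do this better than a methyl group. The forecaster thought the methyl group would leave the peracid less electrophilic. It also reasoned that the ring would offer more contact surface with the alkene. The forecaster concluded that the 4-chlorophenyl member would have the lower barrier. It also guessed a figure for the gap between the two members.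

The level is ωB97M-V/def2-TZVP//B3LYP-D3(BJ)/def2-SVP in the gas phase, the energies are given in electronic energy and a barrier is counted from the separated molecules, unless something else is named. On the order of the two barriers, the blind forecast that the 4-chlorophenyl member would have the lower barrier holds: the barrier in electronic energy above the separated molecules at ωB97M-V/def2-TZVP//B3LYP-D3(BJ)/def2-SVP in the gas phase for the 4-chlorophenyl member, 22.4 kcal/mol, is lower than that for the methyl member, 24.0 kcal/mol. For the size of the gap, the barrier in electronic energy above the separated molecules at ωB97M-V/def2-TZVP//B3LYP-D3(BJ)/def2-SVP in the gas phase of the methyl member lies 1.6 kcal/mol above that of the 4-chlorophenyl member. The blind forecast of 1.5 kcal/mol for the gap by which the 4-chlorophenyl member would lie below the other, both barriers taken in electronic energy above the separated molecules at ωB97M-V/def2-TZVP//B3LYP-D3(BJ)/def2-SVP in the gas phase, came out 0.1 kcal/mol too small, which counts as a hit.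

Now the two transition states, one bond at a time. Bond orders are Wiberg bond orders in the IAO basis and charges are IAO charges, at B3LYP-D3(BJ)/def2-SVP. The transition state is early in both members.

The changed group stands on C3, and O9 is bonded to C3. The next bond to ask about is O8-O9. At the transition state of the methyl member, O8-O9 is further along than H8-O6, and at the transition state of the methyl member, O8-H8 is less advanced than O8-O9. O8-O9 is further along than H8-O6 at the transition state of the 4-chlorophenyl member, and O8-O9 is further along than O8-H8 at the transition state of the 4-chlorophenyl member.

Then come the two bonds that O8 makes to the alkene carbons. C10-O8 and C7-O8 are about equally far along at the transition state of the methyl member, and C10-O8 and C7-O8 are about equally far along at the transition state of the 4-chlorophenyl member.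

The hydrogen is still to be placed, moving from O8 to O6 on the far side of C3. At the transition state of the methyl member, H8-O6 is less advanced than C10-O8, and at the transition state of the methyl member, O8-H8 is less advanced than C10-O8. At the transition state of the methyl member, H8-O6 is less advanced than C7-O8, and at the transition state of the methyl member, O8-H8 is less advanced than C7-O8. At the transition state of the 4-chlorophenyl member, H8-O6 is less advanced than C10-O8, and at the transition state of the 4-chlorophenyl member, O8-H8 is less advanced than C10-O8. For the other alkene carbon, C7-O8 is further along than O8-H8 at the transition state of the 4-chlorophenyl member.

Now set the two side by side, bond for bond and atom for atom: the two members are about the same in the share of its change in bond order that C10-O8 has made, the share of its change in bond order that C7-O8 has made, the share of its change in bond order that H8-O6 has made, the share of its change in bond order that O8-H8 has made, the share of its change in bond order that O8-O9 has made, the charge on C10, the charge on C7, the charge on O8, the charge on H8, the charge on O9 and the charge on O6, all at the transition state.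

That leaves the far end of the path. The methyl member comes to a reaction energy for the methyl member of -50.9 kcal/mol in electronic energy between the separate, relaxed molecules of the two sides at ωB97M-V/def2-TZVP//B3LYP-D3(BJ)/def2-SVP in the gas phase. The 4-chlorophenyl member comes to a reaction energy for the 4-chlorophenyl member of -51.9 kcal/mol in electronic energy between the separate, relaxed molecules of the two sides at ωB97M-V/def2-TZVP//B3LYP-D3(BJ)/def2-SVP in the gas phase.

The closing comparison returns to the barriers: the barrier in electronic energy above the separated molecules at B3LYP-D3(BJ)/def2-SVP in the gas phase for the methyl member, 12.6 kcal/mol, is higher than that for the 4-chlorophenyl member, 11.4 kcal/mol.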